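What can be read off the drawing before any number is asked for? The whole step is `[F-:9].[CH3:6][F:4]>>[F:9][CH3:6].[F-:4]`. A bare anion meets a methyl carbon that carries three hydrogens and one fluorine, and nothing else sits on or next to the reacting atoms. To fix the names, partner A is `[F-]`, which bears F9, and partner B is `CF`, which bears F4 and C6. Two bonds change. F9-C6 forms. C6-F4 breaks. The entering atom and the leaving atom belong to the same element, and the products as drawn repeat the reactants with the labels exchanged.

What would one expect from that alone? The forecaster reasoned that the anion would approach the carbon from the side opposite the leaving fluorine. It reasoned that identical entering and leaving groups should make the transition state symmetric, so that neither bond would be further along than the other. For the lengths, the forecaster assumed that each partial bond would be stretched by the same proportion over a normal carbon-fluorine bond, which should give two equal distances. For the barrier, the forecaster argued that a strong bond and a small, hard anion should leave the partial bonds poorly stabilised. It thought that the complex of the two partners would be weakly bound in a polar continuum, so that the climb from it should be close to the full intrinsic cost. The forecaster judged that the methyl group would offer no help.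

What has to be known first is the geometry of the saddle point. The calculation gives 1.87 Å for F9-C6 and 1.87 Å for C6-F4 at the transition state, with an angle F9-C6-F4 of 180° at the transition state. On the forming bond: the blind forecast of 1.85 Å for F9-C6 at the transition state is 0.02 Å shorter than the calculated value and counts as a hit. On the breaking bond: the forecast of 1.85 Å for C6-F4 is 0.02 Å shorter than the calculated value and counts as a hit.

How far has each bond come? That question needs a definition, and here the charges are IAO charges and the bond orders are of Wiberg's kind, in the IAO basis, at B3LYP-D3(BJ)/ma-def2-SVP (with p functions on hydrogen). The calculation gives an F9-C6 bond order of 0.40 at the transition state and a C6-F4 bond order of 0.40. On the progress of the two bonds: the blind forecast that the two bonds would be equally far along at the transition state stays open: the calculation does not settle it. Where between the two ends does this point lie? By the calculation, the saddle point is central.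

Which partner pays for reaching this shape? An energy is now needed, and its convention must be fixed: barriers are counted from the complex of the two partners; the geometries were optimised in that medium too; unless something else is named they are given in electronic energy, in a conductor-like polarizable continuum model of acetonitrile, at ωB97M-V/def2-TZVP//B3LYP-D3(BJ)/ma-def2-SVP (with p functions on hydrogen). According to the calculation, the electronic distortion energy of partner A at B3LYP-D3(BJ)/ma-def2-SVP (with p functions on hydrogen) in a conductor-like polarizable continuum model of acetonitrile, 0.0 kcal/mol, is smaller than that of partner B, 34.2 kcal/mol.

How high is the climb itself? The calculation gives a barrier in electronic energy above the complex of the two partners at ωB97M-V/def2-TZVP//B3LYP-D3(BJ)/ma-def2-SVP (with p functions on hydrogen) in a conductor-like polarizable continuum model of acetonitrile that comes to 19.8 kcal/mol. Where does the step end? The calculation gives a reaction energy in electronic energy between the minima at the two ends of the path at ωB97M-V/def2-TZVP//B3LYP-D3(BJ)/ma-def2-SVP (with p functions on hydrogen) in a conductor-like polarizable continuum model of acetonitrile that comes to 0.0 kcal/mol. On the height of the barrier: the blind forecast of 29.0 kcal/mol for the barrier in electronic energy above the complex of the two partners at ωB97M-V/def2-TZVP//B3LYP-D3(BJ)/ma-def2-SVP (with p functions on hydrogen) in a conductor-like polarizable continuum model of acetonitrile lies 9.2 kcal/mol over the calculated value.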